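`N#CC[C@@:1]1([Br:4])[N:5]=[N:8]1`

The reacting carbon C1 bears a bromine atom, Br4, and a cyanomethyl group, and the ring nitrogens N5 and N8 are both bonded to it: `N#CC[C@@:1]1([Br:4])[N:5]=[N:8]1>>N#CC[C:1][Br:4].[N:5]#[N:8]`. The step drawn here, read from left to right, is a loss of dinitrogen from a diazirine to a carbene. The reactant `N#CC[C:1]1([Br:4])[N:5]=[N:8]1` is a three-membered ring of one carbon and two nitrogen atoms, with a double bond between the nitrogens. The product side holds two separate molecules, the carbene `N#CC[C:1][Br:4]` and dinitrogen `[N:5]#[N:8]`. C1-N5 and C1-N8 break, which opens the ring and detaches the two nitrogen atoms as one unit. N5-N8, a double bond in the ring, rises to a triple bond in dinitrogen. No new bond joins atoms that were apart in the reactant. In the carbene, C1 has two neighbours, Br4 and the methylene carbon of the cyanomethyl group. Only the level of the energy changes: the geometries are those of B3LYP-D3(BJ)/def2-SVP; a reaction energy is the difference between the separate, relaxed molecules of the two sides; the energies are electronic, in the gas phase. At B3LYP-D3(BJ)/def2-SVP this step's reaction energy is 13.7 kcal/mol; at B3LYP-D3(BJ)/def2-TZVP it is 6.3 kcal/mol, a shift of -7.4 kcal/mol. Over 107 counted steps of this class, the same change of level shifts the reaction energy by -7.9 kcal/mol in the median, by -8.5 kcal/mol to -7.2 kcal/mol in eight of ten; this step, one of those counted, lies inside that span. For a further step in this class, take 7.9 kcal/mol off its reaction energy at B3LYP-D3(BJ)/def2-SVP to estimate the one at B3LYP-D3(BJ)/def2-TZVP; the margin is 0.7 kcal/mol (how far the span above reaches from its median); the margin is on the shift between the two levels alone, not on how accurate either level is. Worked on this step, 13.7 kcal/mol less 7.9 kcal/mol makes 5.8 kcal/mol; at B3LYP-D3(BJ)/def2-TZVP the calculation gives 6.3 kcal/mol, 0.5 kcal/mol away, inside the margin.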